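Two new bonds have to be made in `Clc1ccc([C:5]#[N+:1][S-:6])cc1.CO[C:8]#[C:3]C>>CO[c:8]1[s:6][n:1][c:5](-c2ccc(Cl)cc2)[c:3]1C`: C5-C3 and S6-C8. Nothing has to be broken outright, yet C5-N1 and C3-C8, each drawn as a triple bond on the left, end up inside the ring on the right. That ring has five members, S6, N1, C5, C3 and C8, with the methoxy group on C8, the methyl group on C3 and the chlorophenyl group on C5. The step drawn here, read from left to right, is a 1,3-dipolar cycloaddition of a nitrile sulfide to an alkyne.

The saddle point and the minima on both sides were optimised at B3LYP-D3(BJ)/def2-SVP, and every other level in this discussion is a single point on those geometries. How high is the barrier over the two separated molecules? What is the reaction energy? And how far does each number differ from level to level?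

The level is B3LYP-D3(BJ)/def2-SVP in the gas phase and the energies are given in electronic energy, unless something else is named; a barrier is counted from the separated molecules. We begin with the level of the geometries themselves, where the calculation finds a barrier in electronic energy above the separated molecules at B3LYP-D3(BJ)/def2-SVP in the gas phase that comes to 10.9 kcal/mol. For the step from end to end, the same treatment has a reaction energy of -83.8 kcal/mol in electronic energy between the separate, relaxed molecules of the two sides at B3LYP-D3(BJ)/def2-SVP in the gas phase.

The next level changes the basis set alone. The saddle point now stands at a barrier in electronic energy above the separated molecules at B3LYP-D3(BJ)/def2-TZVP//B3LYP-D3(BJ)/def2-SVP in the gas phase that comes to 13.0 kcal/mol. Between the two ends of the step lies a reaction energy of -81.4 kcal/mol in electronic energy between the separate, relaxed molecules of the two sides at B3LYP-D3(BJ)/def2-TZVP//B3LYP-D3(BJ)/def2-SVP in the gas phase. Going from B3LYP-D3(BJ)/def2-SVP to B3LYP-D3(BJ)/def2-TZVP//B3LYP-D3(BJ)/def2-SVP, in electronic energy in the gas phase, raises the barrier, counted from the separated molecules, by 2.1 kcal/mol.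

Now the original basis set returns, with a different functional. This single point yields a barrier in electronic energy above the separated molecules at PBE0-D3(BJ)/def2-SVP//B3LYP-D3(BJ)/def2-SVP in the gas phase that comes to 10.5 kcal/mol. The two ends of the step are separated by a reaction energy of -93.8 kcal/mol in electronic energy between the separate, relaxed molecules of the two sides at PBE0-D3(BJ)/def2-SVP//B3LYP-D3(BJ)/def2-SVP in the gas phase. Going from B3LYP-D3(BJ)/def2-SVP to PBE0-D3(BJ)/def2-SVP//B3LYP-D3(BJ)/def2-SVP, in electronic energy in the gas phase, moves the barrier, counted from the separated molecules, by 0.4 kcal/mol, which counts as about the same.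

That functional is then paired with the second basis set. The saddle point comes out with a barrier in electronic energy above the separated molecules at PBE0-D3(BJ)/def2-TZVP//B3LYP-D3(BJ)/def2-SVP in the gas phase that comes to 12.1 kcal/mol. For the two ends, the calculation has a reaction energy of -93.3 kcal/mol in electronic energy between the separate, relaxed molecules of the two sides at PBE0-D3(BJ)/def2-TZVP//B3LYP-D3(BJ)/def2-SVP in the gas phase. Going from B3LYP-D3(BJ)/def2-SVP to PBE0-D3(BJ)/def2-TZVP//B3LYP-D3(BJ)/def2-SVP, in electronic energy in the gas phase, raises the barrier, counted from the separated molecules, by 1.2 kcal/mol.

One level remains, a third functional on the original basis set. At the saddle point it yields a barrier in electronic energy above the separated molecules at ωB97X-D/def2-SVP//B3LYP-D3(BJ)/def2-SVP in the gas phase that comes to 14.1 kcal/mol. The two ends of the step are separated by a reaction energy of -90.4 kcal/mol in electronic energy between the separate, relaxed molecules of the two sides at ωB97X-D/def2-SVP//B3LYP-D3(BJ)/def2-SVP in the gas phase. Going from B3LYP-D3(BJ)/def2-SVP to ωB97X-D/def2-SVP//B3LYP-D3(BJ)/def2-SVP, in electronic energy in the gas phase, raises the barrier, counted from the separated molecules, by 3.2 kcal/mol.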